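The 4-methoxyphenyl member: `COc1ccc([C@:9]2(C)[CH:2]=[CH:7][CH2:1][S:5]2(=O)=O)cc1>>COc1ccc(/[C:9](C)=[CH:2]/[CH:7]=[CH2:1])cc1.O=[S:5]=O`

The isobutyl member: `CC(C)C[C@@:9]1(C)[CH:2]=[CH:7][CH2:1][S:5]1(=O)=O>>CC(C)C/[C:9](C)=[CH:2]/[CH:7]=[CH2:1].O=[S:5]=O`

Each of the two reactions drawn here, read from left to right, is a cheletropic loss of sulfur dioxide from a 3-sulfolene to a diene.

One group separates the two structures: C9 carries a 4-methoxyphenyl group in the 4-methoxyphenyl member and an isobutyl group in the isobutyl member. Everything else in the two reactants is identical. Each reactant is a cyclic sulfone, a five-membered ring of S5, C9, C2, C7 and C1. S5 bears two oxygens and sits between C9 and C1. C9 is a quaternary carbon that also bears a methyl group. C1 is a methylene carbon. C2 and C7 carry one hydrogen each and share the ring's double bond.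

Both reactions make the same changes. C9-S5 breaks and C1-S5 breaks, which opens the ring. C2-C7 drops to a single bond, while C9-C2 and C7-C1 each rise to a double bond.

The changed group sits directly on C9, a reacting atom that loses its bond to S5. The 4-methoxyphenyl group joins C9 through a carbon of its benzene ring, with the methoxy group on the opposite ring carbon. The isobutyl group joins C9 through its methylene carbon, with the branch point one carbon further out.

S5 leaves with its two oxygens as sulfur dioxide. C9, C2, C7 and C1 remain as the four-carbon chain of an open diene, with C1 as the terminal methylene and the methyl and the changed group both on C9.

A barrier means, for both members, the height above the reactant at its lowest located minimum; the numbers compared are barriers at B3LYP-D3(BJ)/def2-SVP in the gas phase; the geometries come from B3LYP-D3(BJ)/def2-SVP for both kinds of energy, the harmonic frequencies from the same level; at 1.0 kcal/mol or less a gap counts as too close to call; zero-point-corrected means that the zero-point energy of the harmonic vibrations is added to the electronic energy.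

In electronic energy, the 4-methoxyphenyl member has a barrier of 17.2 kcal/mol and the isobutyl member one of 22.5 kcal/mol; between the two lies a gap of 5.3 kcal/mol, the 4-methoxyphenyl member being the lower.

In the zero-point-corrected energy the calculation gives 15.3 kcal/mol for the 4-methoxyphenyl member and 20.6 kcal/mol for the isobutyl member: the two lie 5.3 kcal/mol apart, and the 4-methoxyphenyl member has the lower barrier.

The barriers move by -1.9 kcal/mol for the 4-methoxyphenyl member and by -1.9 kcal/mol for the isobutyl member between electronic energy and the zero-point-corrected energy; the gap, the isobutyl member's barrier less the 4-methoxyphenyl member's, stays at +5.3 kcal/mol: no move, to the tenth.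

Over 397 counted pairs, made of 293 reactions of this class, barriers move by 1.9 kcal/mol in the median, gaps by 0.2 kcal/mol, each taken without its sign; in eight of ten pairs the gap moves by 0.3 kcal/mol at most; the order that is called in electronic energy, in 225 pairs, stands in the zero-point-corrected energy in 211, is turned round in none and is too close to call in 14; this pair is among those counted.

With a further pair of the class in view, what the gap is in electronic energy serves as the estimate in the zero-point-corrected energy, and 0.3 kcal/mol is what eight of ten keep within; the barriers themselves move at least twice as far: 1.9 kcal/mol in the median against 0.2 kcal/mol; these numbers are on the change of the kind of energy alone, not on how true the harmonic treatment is.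

This pair's own move of the gap, 0.0 kcal/mol, lies within the 0.3 kcal/mol of eight in ten; the pair's order holds: the 4-methoxyphenyl member has the lower barrier in electronic energy and in the zero-point-corrected energy.

How often such an estimate holds was counted on some computed cases of the class; for further cases it may hold less often.

On the same geometries the more reliable ωB97M-V/def2-TZVP gives electronic barriers of 31.8 kcal/mol for the 4-methoxyphenyl member and 36.0 kcal/mol for the isobutyl member.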